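`N#CC[N:6]=[N+:3]=[N-:5].CC(C)(C)O/[CH:8]=[CH:4]/C`

The bonds to be made are N6-C4 and N5-C8, in `N#CC[N:6]=[N+:3]=[N-:5].CC(C)(C)O/[CH:8]=[CH:4]/C>>CC(C)(C)O[C@@H:8]1[N:5]=[N:3][N:6](CC#N)[C@H:4]1C`. No bond has to break outright: C4-C8 drops to a single bond and N6-N3 drops to a single bond, while N3-N5 is drawn double on both sides. N6 carries the methylene with the cyano group, C8 carries the oxygen of the tert-butoxy group, and C4 carries the methyl group. So N6 ends up on the methyl-bearing carbon and N5 on the oxygen-bearing carbon. The product holds a new ring of five atoms: N5, N3, N6, C4 and C8. As drawn, from left to right, this step is a 1,3-dipolar cycloaddition of an azide to an alkene.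

For anyone planning this step, two things are open. How high is the barrier on the way to that ring? And how far does the number differ from level to level? The saddle point, where the reacting atoms form a ring of five atoms, and the minima on both sides were optimised at B3LYP-D3(BJ)/def2-SVP, and every other level is a single point on those geometries.

Start with the level that supplied the geometries. Unless something else is named, barriers are counted from the separated molecules and given in electronic energy, in the gas phase, at B3LYP-D3(BJ)/def2-SVP. For this pair of molecules the calculation finds a 13.1 kcal/mol barrier above the separated molecules, in electronic energy at B3LYP-D3(BJ)/def2-SVP in the gas phase. The first single point comes to a 21.2 kcal/mol barrier above the separated molecules, in electronic energy at B3LYP/def2-SVP//B3LYP-D3(BJ)/def2-SVP in the gas phase. A change of basis set gives a 16.9 kcal/mol barrier above the separated molecules, in electronic energy at B3LYP-D3(BJ)/def2-TZVP//B3LYP-D3(BJ)/def2-SVP in the gas phase. Next in line stands a 17.5 kcal/mol barrier above the separated molecules, in electronic energy at M06-2X/6-31G(d)//B3LYP-D3(BJ)/def2-SVP in the gas phase. The two remaining single points start with a 20.1 kcal/mol barrier above the separated molecules, in electronic energy at ωB97M-V/def2-TZVP//B3LYP-D3(BJ)/def2-SVP in the gas phase. The set closes with a 21.9 kcal/mol barrier above the separated molecules, in electronic energy at ωB97X-D/def2-TZVP//B3LYP-D3(BJ)/def2-SVP in the gas phase.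

How much energy does closing the ring give back? The calculation puts it at a reaction energy of -32.0 kcal/mol between the separate, relaxed molecules of the two sides, in electronic energy at B3LYP-D3(BJ)/def2-SVP in the gas phase. The first two single points give a reaction energy of -24.5 kcal/mol between the separate, relaxed molecules of the two sides, in electronic energy at B3LYP/def2-SVP//B3LYP-D3(BJ)/def2-SVP in the gas phase and a reaction energy of -25.2 kcal/mol between the separate, relaxed molecules of the two sides, in electronic energy at B3LYP-D3(BJ)/def2-TZVP//B3LYP-D3(BJ)/def2-SVP in the gas phase. Then come a reaction energy of -39.3 kcal/mol between the separate, relaxed molecules of the two sides, in electronic energy at M06-2X/6-31G(d)//B3LYP-D3(BJ)/def2-SVP in the gas phase and a reaction energy of -35.4 kcal/mol between the separate, relaxed molecules of the two sides, in electronic energy at ωB97M-V/def2-TZVP//B3LYP-D3(BJ)/def2-SVP in the gas phase. The set closes with a reaction energy of -32.3 kcal/mol between the separate, relaxed molecules of the two sides, in electronic energy at ωB97X-D/def2-TZVP//B3LYP-D3(BJ)/def2-SVP in the gas phase.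

Now back to the barrier, and to the shifts against the level of the geometries. On the dispersion term, at B3LYP-D3(BJ)/def2-SVP, in electronic energy, the D3(BJ) dispersion term lowers the barrier, counted from the separated molecules, by 8.1 kcal/mol. For the change of basis set, with B3LYP-D3(BJ)/def2-SVP as the reference, B3LYP-D3(BJ)/def2-TZVP//B3LYP-D3(BJ)/def2-SVP gives a barrier, counted from the separated molecules, that is 3.8 kcal/mol higher, in electronic energy in the gas phase. Turning to the other functionals, with B3LYP-D3(BJ)/def2-SVP as the reference, M06-2X/6-31G(d)//B3LYP-D3(BJ)/def2-SVP gives a barrier, counted from the separated molecules, that is 4.4 kcal/mol higher, in electronic energy in the gas phase. Next, with B3LYP-D3(BJ)/def2-SVP as the reference, ωB97M-V/def2-TZVP//B3LYP-D3(BJ)/def2-SVP gives a barrier, counted from the separated molecules, that is 7.0 kcal/mol higher, in electronic energy in the gas phase. And for the remaining single point, with B3LYP-D3(BJ)/def2-SVP as the reference, ωB97X-D/def2-TZVP//B3LYP-D3(BJ)/def2-SVP gives a barrier, counted from the separated molecules, that is 8.8 kcal/mol higher, in electronic energy in the gas phase.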